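Which bonds have to be made and which broken, by atom label, in the step `COC(=O)[N-:6]/[N+:1](C)=[N:9]/C.C1CC1[C:8]#[CH:7]>>COC(=O)[N:6]1[N:1](C)[N:9](C)[CH:7]=[C:8]1C1CC1`, and what stands at the reacting atoms on each side?

As drawn, from left to right, this step is a 1,3-dipolar cycloaddition of an azimine to an alkyne.

Two bonds have to be made: N9-C7 and N6-C8. No bond has to be broken outright. N9-N1, the double bond of the azimine, drops to a single bond, and C7-C8, the triple bond of the alkyne, becomes the double bond of the product.

The azimine is an open chain of three nitrogen atoms, N6, N1 and N9, and a methyl group stands on each of N1 and N9. N6 bears the negative formal charge and a methoxycarbonyl group, and N1 bears the positive formal charge. The alkyne is terminal: C7 bears a hydrogen atom and C8 bears a cyclopropyl group. The product is a single neutral molecule, with no formal charge on N6 or N1, and its five-membered ring consists of N6, N1, N9, C7 and C8.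

In this class two molecules become one; the geometries, the harmonic frequencies and the energies all come from one level, B3LYP-D3(BJ)/def2-SVP in the gas phase; the two reaction energies told here are taken between the separate, relaxed molecules of the two sides, as the product side's energy less the reactant side's; free energies are for ideal gases at 298.15 K, each species at 1 atm. The electronic reaction energy of this step, -64.1 kcal/mol, becomes -46.4 kcal/mol in free energy: the correction amounts to +17.7 kcal/mol. By itself the entropy term is +14.5 kcal/mol: of two molecules' translation and rotation only one molecule's is left in the product; beside the entropy term stands +3.2 kcal/mol of zero-point energy and thermal enthalpy. Whatever the class, over 22,021 computed steps in which two molecules become one, the largest with 28 non-hydrogen atoms, the middle one of the corrections is +18.1 kcal/mol; four in five stay between +16.1 kcal/mol and +19.7 kcal/mol; without a class to go by, the estimate is the electronic reaction energy plus 18.1 kcal/mol, give or take 2.0 kcal/mol. That margin comes from the classes counted, most of them cycloadditions, and does not hold for every class: many steps that join two molecules add only about 15 kcal/mol. Among 413 counted steps of this class the median correction is +17.3 kcal/mol; +15.5 kcal/mol to +18.9 kcal/mol holds four in five; this step's own correction lies inside that range. The class's rule gives a further step's reaction energy in free energy as its electronic reaction energy plus 17.3 kcal/mol, give or take 1.8 kcal/mol (how far that range reaches from its median); what the margin covers is the correction's spread, not the error of a reaction energy. For this step the coarser estimate is -46.0 kcal/mol, the computed value -46.4 kcal/mol: 0.4 kcal/mol away, inside the coarser rule's margin of 2.0 kcal/mol. With the class's median instead, -64.1 kcal/mol plus 17.3 kcal/mol makes -46.8 kcal/mol, 0.4 kcal/mol away from the computed -46.4 kcal/mol, inside the class's margin of 1.8 kcal/mol; of the two rules neither lands nearer.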